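`CC(=O)O/[CH:6]=[CH:3]/[CH:9]=[CH2:8].O=C[C:2](Cl)=[CH2:7]`

How far does the barrier of this step differ from one level of theory to the next?

Let us start with the ring of six reacting atoms at the saddle point, C6, C3, C9, C8, C2 and C7, and with the step they belong to: `CC(=O)O/[CH:6]=[CH:3]/[CH:9]=[CH2:8].O=C[C:2](Cl)=[CH2:7]>>CC(=O)O[C@@H:6]1[CH:3]=[CH:9][CH2:8][C@:2](Cl)(C=O)[CH2:7]1`. The step drawn here, read from left to right, is a Diels-Alder reaction. Now read the structures slowly. The chain C6, C3, C9, C8 comes from `[CH2:8]=[CH:9]/[CH:3]=[CH:6]/OC(C)=O`, where C6 carries the acetoxy group and C8 is a methylene end. The pair C2 and C7 comes from `[CH2:7]=[C:2](Cl)C=O`, where C2 carries the chlorine and the formyl group and C7 is a methylene end. Two bonds form, C8-C2 and C6-C7. C8-C9, C3-C6 and C2-C7 each drop to a single bond, and C9-C3 rises to a double bond. In the product `CC(=O)O[C@@H:6]1[CH:3]=[CH:9][CH2:8][C@:2](Cl)(C=O)[CH2:7]1` a ring of six carbons stands as drawn, with both groups still on C2 and the acetoxy group still on C6.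

Your question begins where the drawing stops. The saddle point and the minima on both sides were optimised at B3LYP-D3(BJ)/def2-SVP. Every other level below is a single point on those geometries. How high is the barrier at the geometry's own level, what do the other levels give, and how large is each shift? Unless something else is named, barriers are counted from the separated molecules and given in electronic energy, in the gas phase, at B3LYP-D3(BJ)/def2-SVP. The calculation yields an 8.2 kcal/mol barrier above the separated molecules, in electronic energy at B3LYP-D3(BJ)/def2-SVP in the gas phase. Beside that barrier stands a reaction energy of -45.8 kcal/mol between the separate, relaxed molecules of the two sides, in electronic energy at B3LYP-D3(BJ)/def2-SVP in the gas phase.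

Now take the other levels one at a time, beginning with B3LYP/def2-SVP, which leaves out the dispersion term. Its single points give a 19.0 kcal/mol barrier above the separated molecules, in electronic energy at B3LYP/def2-SVP//B3LYP-D3(BJ)/def2-SVP in the gas phase. For the two sides they give a reaction energy of -36.0 kcal/mol between the separate, relaxed molecules of the two sides, in electronic energy at B3LYP/def2-SVP//B3LYP-D3(BJ)/def2-SVP in the gas phase. What is the dispersion term worth at this saddle point? At B3LYP-D3(BJ)/def2-SVP, in electronic energy, the D3(BJ) dispersion term lowers the barrier, counted from the separated molecules, by 10.8 kcal/mol.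

Three levels remain, and we can take them one basis set after another. What does M06-2X/6-31G(d) give for the same structures? Its single points come to an 11.0 kcal/mol barrier above the separated molecules, in electronic energy at M06-2X/6-31G(d)//B3LYP-D3(BJ)/def2-SVP in the gas phase. The two sides stand at a reaction energy of -51.2 kcal/mol between the separate, relaxed molecules of the two sides, in electronic energy at M06-2X/6-31G(d)//B3LYP-D3(BJ)/def2-SVP in the gas phase. How large is the shift against the geometry's own level? In electronic energy in the gas phase, the change from B3LYP-D3(BJ)/def2-SVP to M06-2X/6-31G(d)//B3LYP-D3(BJ)/def2-SVP raises the barrier, counted from the separated molecules, by 2.8 kcal/mol.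

Next comes M06-2X/6-311+G(d,p). Here the saddle point stands at a 12.0 kcal/mol barrier above the separated molecules, in electronic energy at M06-2X/6-311+G(d,p)//B3LYP-D3(BJ)/def2-SVP in the gas phase. For the two sides we read a reaction energy of -48.8 kcal/mol between the separate, relaxed molecules of the two sides, in electronic energy at M06-2X/6-311+G(d,p)//B3LYP-D3(BJ)/def2-SVP in the gas phase. Again we ask for the shift. In electronic energy in the gas phase, the change from B3LYP-D3(BJ)/def2-SVP to M06-2X/6-311+G(d,p)//B3LYP-D3(BJ)/def2-SVP raises the barrier, counted from the separated molecules, by 3.8 kcal/mol.

That leaves M06-2X/def2-TZVP. This single point gives a 14.3 kcal/mol barrier above the separated molecules, in electronic energy at M06-2X/def2-TZVP//B3LYP-D3(BJ)/def2-SVP in the gas phase. The two sides come to a reaction energy of -45.3 kcal/mol between the separate, relaxed molecules of the two sides, in electronic energy at M06-2X/def2-TZVP//B3LYP-D3(BJ)/def2-SVP in the gas phase. And the shift for this last level? In electronic energy in the gas phase, the change from B3LYP-D3(BJ)/def2-SVP to M06-2X/def2-TZVP//B3LYP-D3(BJ)/def2-SVP raises the barrier, counted from the separated molecules, by 6.1 kcal/mol.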